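`O=c1o[cH:6][cH:5][cH:2][cH:7]1.C[Si](C)(C)O[CH:8]=[CH2:9]>>C[Si](C)(C)O[C@@H:8]1[C@@H:6]2OC(=O)[C@@H:7]([CH:2]=[CH:5]2)[CH2:9]1`

`O=c1o[cH:6][cH:5][cH:2][cH:7]1.N#Cc1ccc([CH:8]=[CH2:9])cc1>>N#Cc1ccc([C@@H:8]2[C@@H:6]3OC(=O)[C@@H:7]([CH:2]=[CH:5]3)[CH2:9]2)cc1`

The two reactions drawn here belong to one class: read from left to right, each is a Diels-Alder reaction of a 2-pyrone with an alkene.

Same in both: the pyrone. Its ring of six atoms holds one oxygen, a carbonyl carbon and four further carbons. Going round from the carbonyl carbon to the ring oxygen, these are C7, C2, C5 and C6, so C7 sits next to the carbonyl carbon and C6 next to the ring oxygen. As drawn, C7-C2 and C5-C6 are the double bonds of the diene. The alkene partner in each case is C8 and C9, with C9 a methylene end.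

Two bonds form in both reactions: C7-C9 and C6-C8. No bond breaks outright. C7-C2 and C5-C6 each drop to a single bond, C2-C5 rises to a double bond, and C9-C8 drops to a single bond.

The one group that changes stands on C8. In the trimethylsiloxy member, C8 carries an oxygen, and that oxygen is bonded to a silicon with three methyl groups. In the 4-cyanophenyl member, C8 is bonded directly to a benzene ring with a cyano group para to C8. Either way the group sits on an atom that gains a bond, and C9 carries hydrogens alone.

Each product is a bridged bicyclic lactone with C6 and C7 as bridgeheads. They are linked through the ring oxygen and carbonyl carbon, through C5 and C2, and through C8 and C9. The changed group stays on C8, next to C6.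

The zero of both barriers is the separated molecules; no structure is optimised anew for either level: the geometries are those of B3LYP-D3(BJ)/def2-SVP; all barriers here are electronic energies in the gas phase; a gap is called only where it is larger than 1.0 kcal/mol.

The barriers at M06-2X/def2-TZVP are 23.3 kcal/mol for the trimethylsiloxy member and 18.7 kcal/mol for the 4-cyanophenyl member; between the two lies a gap of 4.6 kcal/mol, the 4-cyanophenyl member being the lower.

At ωB97M-V/def2-TZVP one finds a barrier of 23.8 kcal/mol for the trimethylsiloxy member and of 19.2 kcal/mol for the 4-cyanophenyl member; the 4-cyanophenyl member's is the lower by 4.6 kcal/mol.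

The trimethylsiloxy member's barrier moves by +0.5 kcal/mol from M06-2X/def2-TZVP to ωB97M-V/def2-TZVP, the 4-cyanophenyl member's by +0.5 kcal/mol: taken as the 4-cyanophenyl member's barrier less the trimethylsiloxy member's, the gap is -4.6 kcal/mol before the change and after, the same to the tenth.

Over 178 counted pairs, made of 125 reactions of this class, the same change of level moves a barrier by 0.3 kcal/mol in the median and a pair's gap by 0.2 kcal/mol, sizes without sign; eight of ten gaps move by 0.4 kcal/mol or less; counted over the 123 pairs whose gap is called at M06-2X/def2-TZVP: the same order at ωB97M-V/def2-TZVP in 121, the other order in none, too close to call in 2; this pair is among those counted.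

When a further pair of the class is taken up, the gap at ωB97M-V/def2-TZVP is estimated as the gap at M06-2X/def2-TZVP, plus or minus 0.4 kcal/mol in eight cases of ten; a single barrier moves further, though by less than twice as much: 0.3 kcal/mol in the median against 0.2 kcal/mol; these numbers leave aside how near either level comes to the truth.

This pair's gap moves by 0.0 kcal/mol, within the allowance of 0.4 kcal/mol; the pair's order holds: the 4-cyanophenyl member has the lower barrier at M06-2X/def2-TZVP and at ωB97M-V/def2-TZVP.

How often such an estimate holds was counted on some computed cases of the class; for further cases it may hold less often.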